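Notes to self: one change, two alcohols. `C[CH2:8][OH:2]` and `CC(C)[CH2:8][OH:2]` each meet `[NH:9]=[C:5]=O`. Both alcohols have C8 bonded to O2, with H8 on C8 and H2 on O2. The group that varies stands directly on C8: a methyl in one member, an isopropyl in the other. C8 is itself a reacting atom. The reacting atoms form a ring of six atoms, with H8 moving from C8 to C5 and H2 moving from O2 to N9. C5-H8 forms and N9-H2 forms; C8-H8 breaks and O2-H2 breaks. C8-O2 rises to a double bond and N9-C5 drops to a single bond. Out come `CC=O` or `CC(C)C=O`, each with `NC=O`.

The forecaster pictured C8 taking on partial positive charge during the transfer of H8. It reasoned that the isopropyl group would be the stronger electron donor. The forecaster thought that this donation should lower the barrier. The branching was thought to matter little for the approach of the partner. The forecaster expected the isopropyl member to have the lower barrier, and it guessed a figure for the gap.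

Barriers are counted from the complex of the two partners; unless something else is named they are given in electronic energy, in the gas phase, at ωB97M-V/def2-TZVP//B3LYP-D3(BJ)/def2-SVP. The blind forecast that the isopropyl member would have the lower barrier holds: the barrier in electronic energy above the complex of the two partners at ωB97M-V/def2-TZVP//B3LYP-D3(BJ)/def2-SVP in the gas phase for the methyl member, 42.3 kcal/mol, is higher than that for the isopropyl member, 41.1 kcal/mol. Size of the gap: the blind forecast of 1.0 kcal/mol for the gap by which the isopropyl member would lie below the other, both barriers taken in electronic energy above the complex of the two partners at ωB97M-V/def2-TZVP//B3LYP-D3(BJ)/def2-SVP in the gas phase, came out 0.2 kcal/mol too small, which counts as a hit. From one member to the other, the barrier in electronic energy above the complex of the two partners at ωB97M-V/def2-TZVP//B3LYP-D3(BJ)/def2-SVP in the gas phase of the isopropyl member lies 1.2 kcal/mol below that of the methyl member.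

Now each transition state, starting at the hydrogen that leaves the changed carbon. The bond orders are of Wiberg's kind, in the IAO basis, at B3LYP-D3(BJ)/def2-SVP. Around H8, at the transition state of the isopropyl member, C8-H8 and C5-H8 are about equally far along. Around H2, at the transition state of the methyl member, O2-H2 and N9-H2 are about equally far along, and O2-H2 and N9-H2 are about equally far along at the transition state of the isopropyl member. Set beside each other, the two members are about the same in the C5-H8 distance, the N9-H2 distance, the C8-H8 distance, the O2-H2 distance, the share of its change in bond order that C5-H8 has made, the share of its change in bond order that N9-H2 has made, the share of its change in bond order that C8-H8 has made and the share of its change in bond order that O2-H2 has made, all at the transition state. As for the position on the path, the transition state is central in both members. For where the step ends, the reaction energy in electronic energy between the minima at the two ends of the path at ωB97M-V/def2-TZVP//B3LYP-D3(BJ)/def2-SVP in the gas phase for the methyl member, -3.8 kcal/mol, and that for the isopropyl member, -3.0 kcal/mol, are about the same.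

One more pair of barriers to keep. The methyl member has a barrier of 33.7 kcal/mol in electronic energy above the complex of the two partners at B3LYP-D3(BJ)/def2-SVP in the gas phase for the methyl member. The isopropyl member has a barrier of 32.3 kcal/mol in electronic energy above the complex of the two partners at B3LYP-D3(BJ)/def2-SVP in the gas phase for the isopropyl member.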